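Put yourself where the forecaster stood. It could see the structures and the bonds that change, but it could see no number from the calculation. So begin with what lay in front of it: `COC(=O)c1ccc([C:6]2=[C:7](C)[C:9](=[O:3])[C:1](=[O:4])[O:5]2)cc1>>COC(=O)c1ccc([C:6]([C:7](C)=[C:9]=[O:3])=[O:5])cc1.[C-:1]#[O+:4]`

As drawn, from left to right, this step is a loss of carbon monoxide from a furan-2,3-dione to an alpha-oxoketene.

What do you find in the ring? There are five atoms: O5, C1, C9, C7 and C6. C1 carries O4 as a carbonyl oxygen and stands between O5 and C9. C9 carries O3, C7 carries a methyl group, and C6 carries an aryl ring with an ester group on it. Which bonds must go? Two bonds break, O5-C1 and C1-C9, and C1 leaves with O4 as carbon monoxide. What remains is an open chain. O5 ends as the carbonyl oxygen on C6, and C9 keeps O3 and ends as the ketene carbon, double-bonded to C7. The C7-C6 double bond drops to a single bond, and in the departing carbon monoxide C1-O4 rises from a double to a triple bond.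

How would you reason from there? The forecaster reasoned that the bond between the two neighbouring carbonyl carbons would be weak. It thought that the lone pairs on O5 would push electron density toward C6 during the lengthening of O5-C1. It also thought that the aryl ring on C6 would conjugate with the new ketone. From these points the forecaster guessed a height for the barrier, and it guessed a length for O5-C1 and another for C1-C9. It pictured a central transition state, with both bonds stretched and neither gone.

Now open the calculation. The saddle point of this step carries a single imaginary frequency of 201i cm-1. The path has a single stage.

What about energies? Unless something else is named, an energy here is an electronic energy with zero-point energy at M06-2X/def2-TZVP on geometries from B3LYP-D3(BJ)/def2-SVP in the gas phase, and a barrier is counted from the reactant at its lowest located minimum. Compare the two ends of the step and you meet a reaction energy in electronic energy with zero-point energy between the separate, relaxed molecules of the two sides at M06-2X/def2-TZVP//B3LYP-D3(BJ)/def2-SVP in the gas phase that comes to 12.5 kcal/mol.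

And how high is the climb to the saddle point? The calculation arrives at a 31.5 kcal/mol barrier in electronic energy with zero-point energy above the reactant at its lowest located minimum at M06-2X/def2-TZVP//B3LYP-D3(BJ)/def2-SVP in the gas phase. The blind forecast of 32.0 kcal/mol for the barrier in electronic energy with zero-point energy above the reactant at its lowest located minimum at M06-2X/def2-TZVP//B3LYP-D3(BJ)/def2-SVP in the gas phase lies 0.5 kcal/mol over the calculated value and counts as a hit.

Next, take the two breaking bonds one at a time. The carbon-oxygen bond begins with an O5-C1 distance of 1.38 Å at the reactant end of the path, and the optimised saddle point has an O5-C1 distance of 2.13 Å at the transition state. The forecast of 1.90 Å for O5-C1 is 0.23 Å shorter than the calculated value.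

Now the carbon-carbon bond. Here you start from a C1-C9 distance of 1.55 Å at the reactant end of the path and arrive at a C1-C9 distance of 2.15 Å at the transition state. The forecast of 2.05 Å for C1-C9 is 0.10 Å shorter than the calculated value and counts as a hit.

Lengths are one measure, so what do the electrons do? By bond order is meant the Wiberg bond order in the IAO basis, by charge the IAO charge, at B3LYP-D3(BJ)/def2-SVP. Follow the ring oxygen and you go from O5 with a charge of -0.32 e at the reactant end of the path to O5 with a charge of -0.42 e at the transition state. The departing carbon goes from C1 with a charge of 0.47 e at the reactant end of the path to C1 with a charge of 0.25 e at the transition state.

Look next at the bonds of the saddle point, which has a bond order of 0.21 for O5-C1 and a bond order of 0.31 for C1-C9. The departing unit shows a bond order of 2.41 for C1-O4. Along the remaining chain you find a bond order of 1.60 for O5-C6, a bond order of 1.44 for C9-C7 and a bond order of 1.17 for C7-C6, and the ketene end has a bond order of 1.97 for C9-O3.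

What does the motion across the saddle point look like? O5-C1 makes up 35% of the stretching of the two breaking bonds in the imaginary mode, and C1-C9 makes up 65% of the stretching of the two breaking bonds in the imaginary mode.

How far has each breaking bond come? O5-C1 stands at 80% of its change in bond order at the transition state, and C1-C9 stands at 65% of its change in bond order. On average the two breaking bonds stand at 73% of their change in bond order, and the pair has a synchronicity of 0.90 at the transition state.

So where on the path does the saddle point stand? The blind forecast that the transition state would be central does not hold: this is a late transition state.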